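What does swapping the chlorine on the aldehyde's ring for a methoxy group do to this cycloaddition?

Let's begin with the drawing. The 2-chlorophenyl member is `Br/[CH:3]=[CH:2]/[CH:8]=[CH2:1].Clc1ccccc1[CH:6]=[O:7]>>Clc1ccccc1[C@H:6]1[CH2:1][CH:8]=[CH:2][C@@H:3](Br)[O:7]1`. The 2-methoxyphenyl member keeps the same diene, `[CH2:1]=[CH:8]/[CH:2]=[CH:3]/Br`, and takes `COc1ccccc1[CH:6]=[O:7]` as its aldehyde. In both members, two bonds form: C1-C6 and C3-O7. C1 is the methylene end of the diene, C3 is the carbon bearing the bromine, and C6 and O7 are the aldehyde's carbon and oxygen. Together with C8 and C2, these atoms make up a six-membered ring in the product.

Now find the change. The aryl ring sits directly on C6, a reacting atom. The chlorine or methoxy group stands on the ring carbon next to the one bonded to C6. It is therefore one atom removed from the reacting atom's own substituent, and it gains or loses no bond itself.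

What would one expect from the structures alone? The forecaster reasoned that the carbonyl would be the electron-accepting partner. It expected the chlorine to withdraw electron density and make C6 more electrophilic. The forecaster thought the methoxy oxygen would donate electron density toward C6 and make the carbonyl a poorer acceptor. It concluded that the 2-chlorophenyl member should have the lower barrier, and it also judged how wide the gap would be.

The level is ωB97M-V/def2-TZVP//B3LYP-D3(BJ)/def2-SVP in the gas phase, the energies are given in electronic energy and a barrier is counted from the separated molecules, unless something else is named. On the order of the two members, the blind forecast that the 2-chlorophenyl member would have the lower barrier holds: the barrier in electronic energy above the separated molecules at ωB97M-V/def2-TZVP//B3LYP-D3(BJ)/def2-SVP in the gas phase for the 2-methoxyphenyl member, 23.6 kcal/mol, is higher than that for the 2-chlorophenyl member, 22.2 kcal/mol. The blind forecast of 1.5 kcal/mol for the gap by which the 2-chlorophenyl member would lie below the other, both barriers taken in electronic energy above the separated molecules at ωB97M-V/def2-TZVP//B3LYP-D3(BJ)/def2-SVP in the gas phase, came out 0.1 kcal/mol too large, which counts as a hit. Stated as one difference, the barrier in electronic energy above the separated molecules at ωB97M-V/def2-TZVP//B3LYP-D3(BJ)/def2-SVP in the gas phase of the 2-methoxyphenyl member lies 1.4 kcal/mol above that of the 2-chlorophenyl member.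

Next, let's look inside each transition state. The bond orders are of Wiberg's kind, in the IAO basis and the charges are IAO charges, at B3LYP-D3(BJ)/def2-SVP. Our questions start at C1-C6, the new bond at the carbon carrying the aryl ring, and then move to C3-O7 and to the charges on the four atoms that join up. Across all of these, the two members are about the same in the share of its change in bond order that C1-C6 has made, the share of its change in bond order that C3-O7 has made, the charge on C1, the charge on C3, the charge on C6 and the charge on O7, all at the transition state. As for where each saddle point stands on the path, the transition state is central in both members.

The step ends in the ring products, `Clc1ccccc1[C@H]1CC=C[C@@H](Br)O1` for the 2-chlorophenyl member and `COc1ccccc1[C@H]1CC=C[C@@H](Br)O1` for the 2-methoxyphenyl member. Comparing the two ends of the step, the reaction energy in electronic energy between the separate, relaxed molecules of the two sides at ωB97M-V/def2-TZVP//B3LYP-D3(BJ)/def2-SVP in the gas phase for the 2-chlorophenyl member, -27.5 kcal/mol, is lower than that for the 2-methoxyphenyl member, -26.2 kcal/mol.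

Finally, you can see how far the effect hangs on the level from one further comparison: the barrier in electronic energy above the separated molecules at B3LYP-D3(BJ)/def2-SVP in the gas phase for the 2-methoxyphenyl member, 19.5 kcal/mol, is higher than that for the 2-chlorophenyl member, 17.8 kcal/mol.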